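`CC(=O)C[C@:7]1([Cl:1])[N:2]=[N:8]1`

Student: What has to happen to the bonds in this step, and how high is its barrier?

Tutor: The bonds to name are those around C7 and the two nitrogens in `CC(=O)C[C@:7]1([Cl:1])[N:2]=[N:8]1>>CC(=O)C[C:7][Cl:1].[N:2]#[N:8]`: C7-N2 and C7-N8 break, and N2-N8 rises to a triple bond. As drawn, from left to right, this step is a loss of dinitrogen from a diazirine to a carbene. Let us take the structures slowly, starting from the left. In `CC(=O)C[C:7]1([Cl:1])[N:2]=[N:8]1`, C7, N2 and N8 make up a ring of three atoms, with a double bond drawn between N2 and N8. Each nitrogen carries only its ring bonds. C7 is the one carbon of the ring, and besides N2 and N8 it holds Cl1 and a side chain. That side chain starts with a methylene group, whose next neighbour is the carbonyl carbon of a ketone, and this carbonyl carbon also bears a methyl group. The ketone lies outside the ring, and its atoms carry no labels. Its carbonyl is drawn alike on both sides of the arrow. Cl1 stays on C7 on both sides as well. The right-hand side holds two separate molecules. `[N:2]#[N:8]` is N2 and N8, now joined to each other alone. `CC(=O)C[C:7][Cl:1]` is the open chain that remains, with the ring gone, and C7 in it has two neighbours, Cl1 and the methylene group. Every atom on both sides is drawn neutral. Gas phase, electronic energies, barriers from the reactant at its lowest located minimum; the geometries come from B3LYP-D3(BJ)/def2-SVP. At M06-2X/def2-TZVP this step's barrier is 37.8 kcal/mol, at ωB97M-V/def2-TZVP 35.6 kcal/mol: a move by -2.2 kcal/mol. Among the 56 steps of its class computed alike the median move is -2.1 kcal/mol; between -2.4 kcal/mol and -1.8 kcal/mol lie eight of ten: this step lies inside that span. What to allow for on a next step of this class computed alike: 0.3 kcal/mol around the barrier at M06-2X/def2-TZVP with the class's median added, as in eight of ten or more of these steps. This step's own sum, 35.7 kcal/mol, misses its barrier at ωB97M-V/def2-TZVP by 0.1 kcal/mol: within the allowance; with nothing added the two barriers lie 2.2 kcal/mol apart; this step is itself among the 56 steps counted.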